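Let me look at the step as drawn: `C[C:5]1(O)N[C:4]1(N[C:3](O)=[O:1])[OH:6]>>C[C:5]1(O)N[C:4](=[O:6])N[C:3]1(O)[OH:1]`. The forecaster thought of a ring expansion coupled with a proton transfer.

I read the reactant. C5 and C4 sit in a three-membered ring with one nitrogen. C5 carries a methyl group and a hydroxyl group. C4 carries the hydroxyl group O6-H6 and a second nitrogen. That second nitrogen is bonded to C3, the carbon of a carbamic acid, which has a hydroxyl group and the double-bonded O1.

Now the product. Its ring has five atoms: C5, a nitrogen, C4, the second nitrogen and C3. C4 bears O6 as a carbonyl oxygen. C3 bears two hydroxyl groups, and one of them is O1-H6.

I commit to the bond changes. Two bonds form: C3-C5 and O1-H6. Two bonds break: C5-C4 and O6-H6. C4-O6 rises to a double bond. C3-O1 drops to a single bond.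

Now the forecaster's reasoning, step by step. The forecaster reasoned that the three-membered ring and the push of the lone pair on O6 would ease the breaking of C5-C4. It reasoned that C3 should accept the migrating carbon as a fairly electrophilic carbonyl carbon. The forecaster argued that forming C3-C5 while breaking C5-C4 would still demand heavy reorganisation. The forecaster judged that these two pulls would fix the barrier. It expected the forming C3-C5 bond to stay long at the transition state. The forecaster pictured the proton shared between O6 and O1 at that point. The forecaster concluded that evenly advanced bonds and a shared proton would place the transition state at the centre of the path.

Now I go to the saddle point itself. The optimised structure has a single imaginary frequency of 605i cm-1. I take the forming carbon-carbon bond. The calculation has C3-C5 at 2.44 Å at the transition state. The forecast of 2.12 Å for C3-C5 came out 0.32 Å too short. For comparison, the path ends with C3-C5 at 1.59 Å at the product end of the path.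

On to the proton's new bond. The same structure has O1-H6 at 1.07 Å at the transition state. The forecast of 1.25 Å for O1-H6 came out 0.18 Å too long. The path ends with O1-H6 at 0.97 Å at the product end of the path.

Now the two bonds that break. The path starts with C5-C4 at 1.48 Å at the reactant end of the path, and the transition state has C5-C4 at 1.88 Å at the transition state. The hydroxyl bond starts with O6-H6 at 0.98 Å at the reactant end of the path, and the transition state has O6-H6 at 1.46 Å at the transition state.

I want a measure of progress next. Here, by bond order is meant the Wiberg bond order in the IAO basis, by charge the IAO charge, at B3LYP-D3(BJ)/def2-SVP. The bond order of O1-H6 at the transition state, 0.60, is larger than that of C3-C5, 0.21. The bond order of C5-C4 at the transition state, 0.39, is larger than that of O6-H6, 0.24. On the oxygen side I read C4-O6 with a bond order of 1.44 at the transition state and C3-O1 with a bond order of 1.23.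

I turn these into progress, bond by bond. C3-C5 has covered 23% of the way to its product bond order. O1-H6 has covered 68% of the way to its product bond order. C5-C4 has covered 58% of the way to its product bond order. O6-H6 has covered 69% of the way to its product bond order. The bonds are less evenly advanced than the forecaster expected, with C3-C5 behind the others. On average the four forming and breaking bonds stand at 55% of their change in bond order. The four changes come with a synchronicity of 0.81 at the transition state. Concerning the place of the saddle point on the path, the blind forecast that the transition state would be central holds: the saddle point is central. The path runs in one stage. Along the path C3-C5 lags behind O1-H6.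

What moves in the mode that crosses the saddle? O6-H6 makes up 61% of the stretching of the four forming and breaking bonds in the imaginary mode. O1-H6 makes up 19% of the stretching of the four forming and breaking bonds in the imaginary mode.

Two charges on the old carbon-carbon bond are worth a look. The path starts with a charge of 0.30 e on C5 at the reactant end of the path, and the transition state has a charge of 0.16 e on C5 at the transition state. The path starts with a charge of 0.36 e on C4 at the reactant end of the path, and the transition state has a charge of 0.44 e on C4 at the transition state.

The energies remain. What follows is electronic energy at ωB97M-V/def2-TZVP on geometries from B3LYP-D3(BJ)/def2-SVP in the gas phase wherever nothing else is named, with each barrier counted from the minimum at the reactant end of the path. The calculation gives the ring expansion a -28.5 kcal/mol reaction energy in electronic energy between the minima at the two ends of the path at ωB97M-V/def2-TZVP//B3LYP-D3(BJ)/def2-SVP in the gas phase.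

Now the climb itself. In the calculation, with the saddle point and the minima on both sides kept as optimised at B3LYP-D3(BJ)/def2-SVP, the barrier in electronic energy above the minimum at the reactant end of the path in the gas phase comes to 64.6 kcal/mol at B3LYP-D3(BJ)/def2-SVP, 68.9 kcal/mol at M06-2X/def2-TZVP and 68.8 kcal/mol at ωB97M-V/def2-TZVP. The blind forecast of 36.0 kcal/mol for the barrier in electronic energy above the minimum at the reactant end of the path at ωB97M-V/def2-TZVP//B3LYP-D3(BJ)/def2-SVP in the gas phase came out 32.8 kcal/mol too low.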